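Look first at what is drawn. Here is the formyl member: `O=C[C:7]([CH:3]=[CH2:5])=[CH2:8].Clc1ccccc1[CH:6]=[O:1]>>O=C[C:7]1=[CH:3][CH2:5][C@@H:6](c2ccccc2Cl)[O:1][CH2:8]1`. The aldehyde `[O:1]=[CH:6]c1ccccc1Cl` brings C6 and O1, with the chlorinated phenyl ring on C6. The diene `[CH2:5]=[CH:3][C:7](=[CH2:8])C=O` runs C5, C3, C7, C8, and C7 bears the formyl group. Swap that group for bromine and you have the other member, with `[CH2:5]=[CH:3][C:7](=[CH2:8])Br` as the diene. Where does the change sit? It sits on C7, an atom that forms no new bond, right next to C8, the atom that takes on O1. Two bonds form, C5-C6 and C8-O1, and a ring of six atoms closes.

What would you predict from these drawings alone? The forecaster reasoned that the aldehyde would be the electron-poor partner and that the diene would have to donate. It reasoned that bromine would leave the diene a reasonable donor. A formyl group on C7 was thought to weaken that donor, especially at C8. The forecaster expected the formyl group to stabilise the starting diene, with part of that stabilisation lost on the way to the cyclic transition state. It concluded that the bromo member would have the lower barrier and that the formyl member would lie above it by a definite gap.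

What follows is electronic energy at ωB97M-V/def2-TZVP on geometries from B3LYP-D3(BJ)/def2-SVP in the gas phase, with each barrier counted from the separated molecules, wherever nothing else is named. The blind forecast that the bromo member would have the lower barrier does not hold: the barrier in electronic energy above the separated molecules at ωB97M-V/def2-TZVP//B3LYP-D3(BJ)/def2-SVP in the gas phase for the formyl member, 19.0 kcal/mol, is lower than that for the bromo member, 23.9 kcal/mol. The blind forecast of 3.5 kcal/mol for the gap by which the bromo member would lie below the other, both barriers taken in electronic energy above the separated molecules at ωB97M-V/def2-TZVP//B3LYP-D3(BJ)/def2-SVP in the gas phase, came out 8.4 kcal/mol too large.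

How do the two members stand in one figure? The barrier in electronic energy above the separated molecules at ωB97M-V/def2-TZVP//B3LYP-D3(BJ)/def2-SVP in the gas phase of the formyl member lies 4.9 kcal/mol below that of the bromo member. And with the method that built the geometries? The barrier in electronic energy above the separated molecules at B3LYP-D3(BJ)/def2-SVP in the gas phase for the bromo member, 18.2 kcal/mol, is higher than that for the formyl member, 13.5 kcal/mol.

Now open up each transition state. The charges are IAO charges and the bond orders are of Wiberg's kind, in the IAO basis, at B3LYP-D3(BJ)/def2-SVP. The change sits beside C8. The bond to ask about next is C8-O1. C8-O1 at the transition state of the formyl member, 1.85 Å, is shorter than that bond at the transition state of the bromo member, 1.94 Å. Now the other new bond, C5-C6. C5-C6 at the transition state of the bromo member, 2.10 Å, is shorter than that bond at the transition state of the formyl member, 2.18 Å. How evenly do the two bonds change in the bromo member? At the transition state of the bromo member, C5-C6 and C8-O1 are about equally far along. And the place of the saddle point on the path? The transition state is central in both members.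

Turn to the charges, beginning at C8, the atom beside the change. The charge on C8 at the transition state of the bromo member, -0.13 e, is more negative than that at the transition state of the formyl member, -0.10 e. The two members are about the same in the charge on C5, the charge on C6 and the charge on O1, all at the transition state.

Where does the step end? The reaction energy in electronic energy between the separate, relaxed molecules of the two sides at ωB97M-V/def2-TZVP//B3LYP-D3(BJ)/def2-SVP in the gas phase for the formyl member, -30.5 kcal/mol, is lower than that for the bromo member, -27.6 kcal/mol.

Does the barrier go with the C8-O1 distance at the transition state in this pair?

In this pair the lower barrier in electronic energy above the separated molecules at ωB97M-V/def2-TZVP//B3LYP-D3(BJ)/def2-SVP in the gas phase goes with the shorter C8-O1 distance at the transition state.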